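The question is how far along its path the saddle point of the step `N#C[C:6]#[N+:9][O-:2].O=C[C:4](Cl)=[CH2:7]>>N#C[C:6]1=[N:9][O:2][CH2:7][C@@:4]1(Cl)C=O` lies, and where that stands among the steps of its class.

Two bonds have to be made, C6-C4 and O2-C7. Two multiple bonds have to lose one order each: C6-N9 drops from the triple bond of the left side to a double bond, and C4-C7 drops to a single bond. N9-O2 is drawn as a single bond on both sides, and it keeps its place in the new skeleton.

The step drawn here, read from left to right, is a 1,3-dipolar cycloaddition of a nitrile oxide to an alkene.

The nitrile oxide is `N#C[C:6]#[N+:9][O-:2]`. Its reacting chain is C6, N9 and O2 in a row, with a formal positive charge on N9 and a formal negative charge on O2. The carbon end of that chain, C6, carries a cyano group, and O2 carries nothing beyond N9.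

The alkene is `[CH2:7]=[C:4](Cl)C=O`. Its two reacting carbons differ as drawn. C4 bears a chlorine atom and a formyl group, while C7 is a methylene end with two hydrogens and no other substituent. Each new bond joins one end of the chain to one alkene carbon: C6 goes to the substituted carbon C4, and O2 goes to the methylene end C7.

The product is `N#C[C:6]1=[N:9][O:2][CH2:7][C@@:4]1(Cl)C=O`, and it has no formal charges. Its ring has five members, read round as C6, N9, O2, C7 and C4. The cyano group stays on C6, now a ring carbon with a double bond to N9. C4 is now a ring carbon with four different neighbours: C6, C7, the chlorine atom and the formyl carbon. It is drawn with one definite configuration. The cyano triple bond and the carbon-oxygen double bond of the formyl group stand unchanged on both sides.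

At the saddle point the reacting atoms form a ring of five atoms, and the carbonyl of the formyl group is s-cis to the reacting C4-C7 double bond. The path runs from that saddle point down to both ends: on one side the complex of the two partners, on the other the ring product.

At B3LYP-D3(BJ)/def2-SVP in the gas phase: electronic energies, counted from the complex of the two partners; a bond's progress is the share made of its change in Wiberg bond order between the path's two ends. 16.9 kcal/mol up to the saddle point, -31.8 kcal/mol from end to end of the path. The saddle point in numbers: C6-C4 2.25 Å (bond order 0.27) and O2-C7 2.17 Å (bond order 0.29). 29%: so far, on the mean, the two forming bonds have come at the saddle point; over 1,461 steps of the class, computed alike, the median is 26%, and the middle eight tenths run from 21% to 31%: this step lies inside that span. Cut in two at their median reaction energy, -34.6 kcal/mol, these steps part so: the more downhill half has its saddle points at a median of 24%, the other half at 29%: in this class the bonds have come less far at the saddle points of the more downhill steps; this step is of the less downhill half. Three classes computed alike, in the order of their median reaction energies, each with that median and with the median of how far the bonds have come at its saddle points: this step's own class, 1,461 steps: -34.6 kcal/mol, 26%; 195 steps of the kind a rearrangement of an isocyanide to a nitrile: -19.3 kcal/mol, 61%; 34 steps of the kind a [2+2] cycloreversion of a beta-lactam to an alkene and an isocyanate: +13.8 kcal/mol, 66%. A next step of this step's class has 5 points to allow for around the class's median: eight of ten or more of its steps keep within that; less far the more downhill that next step is. For steps of this kind the more reliable ωB97M-V/def2-TZVP puts the reaction energy about 10 kcal/mol lower than B3LYP-D3(BJ)/def2-SVP does, which would make it about -42 kcal/mol for this step. At ωB97M-V/def2-TZVP the median reaction energy for this step's class would be about -45 kcal/mol in place of -34.6 kcal/mol.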